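`O=c1o[c:2](-c2ccccc2)[cH:4][cH:8][cH:6]1.C[C:9]#[CH:3]`

Which bonds between C2, C3, C6 and C9 have to be made, and which have to be broken, in `O=c1o[c:2](-c2ccccc2)[cH:4][cH:8][cH:6]1.C[C:9]#[CH:3]>>C[C:9]1=[CH:3][C@:2]2(c3ccccc3)OC(=O)[C@H:6]1[CH:8]=[CH:4]2`?

The step drawn here, read from left to right, is a Diels-Alder reaction of a 2-pyrone with an alkyne.

What are the two molecules? The pyrone `O=c1o[c:2](-c2ccccc2)[cH:4][cH:8][cH:6]1` is a six-membered ring of five carbons and one oxygen. The ring oxygen links the carbonyl carbon to C2, and the carbonyl carbon is also bonded to C6. C4 and C8 complete the ring, giving the carbon chain C2, C4, C8, C6. The alkyne `C[C:9]#[CH:3]` is a chain of three carbons, with a triple bond between C9 and C3.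

What sits at the reacting atoms? C2 bears the phenyl group and the ring oxygen. C6 bears one hydrogen and the carbonyl carbon. C9 bears the methyl group, and C3 bears one hydrogen.

Which bonds are made? Two bonds form: C6-C9 and C2-C3. Each end of the carbon chain of the pyrone is thus joined to one carbon of the triple bond. No bond breaks; every other change is a change of bond order.

Which bonds change their order? Drawn with alternating bonds, the pyrone has its double bonds at C4-C2 and C6-C8. C4-C2 drops to a single bond, C6-C8 drops to a single bond, and C8-C4 rises to a double bond. In the alkyne, C9-C3 drops from a triple to a double bond.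

What is new in the product `C[C:9]1=[CH:3][C@:2]2(c3ccccc3)OC(=O)[C@H:6]1[CH:8]=[CH:4]2`? It has a new six-membered carbon ring, made of C2, C3, C9, C6, C8 and C4. The carbonyl carbon and the ring oxygen now form a two-atom bridge between C2 and C6. C2 now bears the phenyl group, the oxygen, C3 and C4. C6 bears its hydrogen, the carbonyl carbon, C8 and C9.

In this class two molecules meet at the saddle point; level, geometries and harmonic frequencies: B3LYP-D3(BJ)/def2-SVP; ideal gases, 298.15 K, 1 atm each; barriers count from the separated molecules. The Gibbs free energy of activation is the electronic barrier plus the changes in zero-point energy and thermal enthalpy, plus the entropy term, which is minus the temperature times the change in entropy. 20.9 kcal/mol in electronic energy, 34.5 kcal/mol in free energy: a correction of +13.6 kcal/mol. The entropy term alone comes to +13.5 kcal/mol: at the saddle point two molecules move as one unit, and free motion has turned into vibration. 157 reactions of the class are counted: their median correction is +13.5 kcal/mol, and four of five run from +12.4 kcal/mol to +14.8 kcal/mol; here it lies inside that range. A margin of 1.3 kcal/mol around the electronic barrier plus 13.5 kcal/mol took in at least four in five of these reactions: keep it for a further reaction. For this reaction the sum is 34.4 kcal/mol, the computed barrier 34.5 kcal/mol: a gap of 0.1 kcal/mol, inside the margin.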